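The ring of atoms in which the bonds change can be traced in the reaction as drawn, `C[B:5](C)[O:7][CH:4]=[CH2:1].C[C@H](C(F)(F)F)[CH:3]=[O:9]>>C[C@H](C(F)(F)F)[C@@H:3]([CH2:1][CH:4]=[O:7])[O:9][B:5](C)C`: it runs through C1, C4, O7, B5, O9 and C3 and closes back on C1, six atoms in all. The step drawn here, read from left to right, is an aldol addition of a boron enolate to an aldehyde over a ring of six in which boron passes from the enolate's oxygen to the aldehyde's. Partner A is `[CH2:1]=[CH:4][O:7][B:5](C)C`, which bears C1, C4, B5 and O7, and partner B is `C[C@@H]([CH:3]=[O:9])C(F)(F)F`, which bears C3 and O9.

C1 is the methylene end of the carbon-carbon double bond of partner A, and C4 carries O7, which in turn carries B5 with its two methyl groups. C3 is the aldehyde carbon of partner B, doubly bonded to O9, and the carbon next to it bears a methyl group and a trifluoromethyl group. Two bonds form, C1-C3 and B5-O9, and O7-B5 breaks. In the same step C4-O7 rises to a double bond, while C1-C4 and O9-C3 each drop to a single bond.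

How long are the three bonds at the saddle point? The six atoms of the ring form a chair, and the optimised structure has C1-C3 at 2.38 Å and B5-O9 at 1.61 Å and O7-B5 at 1.51 Å at the transition state. The bond that breaks begins as O7-B5 at 1.38 Å at the reactant end of the path. The two new bonds finish as C1-C3 at 1.53 Å at the product end of the path and B5-O9 at 1.37 Å.

By bond order is meant the Wiberg bond order in the IAO basis, by charge the IAO charge, at B3LYP-D3(BJ)/def2-SVP. How far has each bond come, and which of the two new bonds has come further? C1-C3 stands at 26% of its change in bond order at the transition state, and B5-O9 stands at 52% of its change in bond order. O7-B5 and C1-C3 are about equally far along at the transition state. The three forming and breaking bonds have made 36% of their change in bond order on average at the transition state, and the saddle point is early.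

Which motion carries the structure across the saddle point? The calculation has a single imaginary frequency of 163i cm-1, and of the stretching of the three forming and breaking bonds in the imaginary mode, C1-C3 makes up 94%.

Which partner gives electrons on the way there? In the computed structure, partner B has given up 0.13 e of charge at the transition state, and partner A has taken up 0.13 e of charge at the transition state. Which pair of frontier orbitals stands closer in energy? Here, the gap from the HOMO of partner A to the LUMO of partner B at B3LYP-D3(BJ)/def2-SVP, 5.5 eV, is smaller than the gap from the HOMO of partner B to the LUMO of partner A at B3LYP-D3(BJ)/def2-SVP, 7.5 eV.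

What remains is the energy of the step. What follows is electronic energy at ωB97M-V/def2-TZVP on geometries from B3LYP-D3(BJ)/def2-SVP in the gas phase, with each barrier counted from the separated molecules, wherever nothing else is named. What does it cost to bend each partner into its shape at the saddle point? The electronic distortion energy of partner A at B3LYP-D3(BJ)/def2-SVP in the gas phase, 33.0 kcal/mol, is larger than that of partner B, 6.5 kcal/mol. Against that cost stands an electronic interaction energy of -41.5 kcal/mol between the two distorted partners at the transition state at B3LYP-D3(BJ)/def2-SVP in the gas phase.

How high is the climb itself? The calculation puts it at a barrier of 3.5 kcal/mol at ωB97M-V/def2-TZVP//B3LYP-D3(BJ)/def2-SVP in the gas phase, in electronic energy, above the separated molecules. And where does the step end? Beyond the saddle point comes a reaction energy of -28.5 kcal/mol at ωB97M-V/def2-TZVP//B3LYP-D3(BJ)/def2-SVP in the gas phase, in electronic energy, between the separate, relaxed molecules of the two sides.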